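Two bonds have to be made and one broken in `C/[C:2](N)=[NH+:1]\[C-:8](C)N.[CH4:4]>>C[C:2](N)([NH:1][CH:8](C)N)[CH3:4]`: C8-H4 and C2-C4 form, and C4-H4 breaks. Methane supplies both ends of the new connections: H4 ends up on C8, and C4 ends up on C2 as a new methyl group. As drawn, C8 carries a methyl group, an amino group and the formal negative charge, while N1 carries the formal positive charge and is joined to C2 by a double bond. In the same step C2-N1 drops to a single bond, and the product `CC(N)NC(C)(C)N` is neutral as drawn.

The saddle point of this step and the minima on both sides were optimised at B3LYP-D3(BJ)/def2-SVP in the gas phase, and every other level here is a single point on those geometries. How high is the barrier for methane and `C/C(N)=[NH+]\[C-](C)N`, and how far does that number differ from level to level? The level is B3LYP-D3(BJ)/def2-SVP in the gas phase and the energies are given in electronic energy, unless something else is named; a barrier is counted from the separated molecules. For the optimised saddle point, the calculation finds a barrier in electronic energy above the separated molecules at B3LYP-D3(BJ)/def2-SVP in the gas phase that comes to 28.3 kcal/mol.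

The first single point on these geometries yields a barrier in electronic energy above the separated molecules at B3LYP/def2-SVP//B3LYP-D3(BJ)/def2-SVP in the gas phase that comes to 33.6 kcal/mol. The second, with another functional and another basis set, yields a barrier in electronic energy above the separated molecules at M06-2X/def2-TZVP//B3LYP-D3(BJ)/def2-SVP in the gas phase that comes to 30.5 kcal/mol.

What separates each of these numbers from the geometry's own level? Taking the levels in the same order, at B3LYP-D3(BJ)/def2-SVP, in electronic energy, the D3(BJ) dispersion term lowers the barrier, counted from the separated molecules, by 5.3 kcal/mol. For the second single point, in electronic energy in the gas phase, the change from B3LYP-D3(BJ)/def2-SVP to M06-2X/def2-TZVP//B3LYP-D3(BJ)/def2-SVP raises the barrier, counted from the separated molecules, by 2.2 kcal/mol.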